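Bonds to make and break in `[cH:7]1[cH:4][n:9][n:5][cH:6][n:2]1.O=C(C(F)(F)F)[CH:8]=[CH2:11]>>O=C(C(F)(F)F)[C@@H:8]1[C@@H:4]2[CH:7]=[N:2][C@@H:6]([N:5]=[N:9]2)[CH2:11]1`: C4-C8 and C6-C11 are the new ones, and no pair of atoms joined on the left comes apart on the right. The step drawn here, read from left to right, is a Diels-Alder reaction of an azine with an alkene.

The azine `[cH:7]1[cH:4][n:9][n:5][cH:6][n:2]1` is a six-membered ring running C7, C4, N9, N5, C6, N2 and back to C7, with three carbons and three nitrogens; N9 and N5 are neighbours, and C6 stands between N5 and N2. Each ring carbon carries one hydrogen. The alkene `[CH2:11]=[CH:8]C(=O)C(F)(F)F` is a ketone with a vinyl group on one side of its carbonyl carbon and a trifluoromethyl group on the other. C11 is the methylene end of that alkene, and C8 carries one hydrogen and the carbonyl carbon. The product `O=C([C@H:8]1[CH2:11][C@H:6]2[N:2]=[CH:7][C@@H:4]1[N:9]=[N:5]2)C(F)(F)F` is a bicycle with C4 and C6 as bridgeheads, linked by three two-atom bridges: C7-N2, N9-N5 and C8-C11. C4 bonds to C8, the carbon with the ketone, while C6 bonds to the methylene carbon C11. C7-N2 rises to a double bond, and N9-N5 rises to a double bond. C8-C11 drops to a single bond, as do C7-C4, C4-N9, N5-C6 and C6-N2.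

Both levels are run on one set of geometries, from B3LYP-D3(BJ)/def2-SVP; each reaction energy is taken between the separate, relaxed molecules of the two sides; the comparison is of electronic energies in the gas phase. This step's reaction energy reads -14.2 kcal/mol at B3LYP-D3(BJ)/def2-SVP and -17.8 kcal/mol at ωB97M-V/def2-TZVP; that is a shift of -3.6 kcal/mol. Within the class, over 586 counted steps, shifts run from -5.1 kcal/mol to -2.7 kcal/mol in eight cases of ten, with a median of -3.8 kcal/mol; this step, one of those counted, lies inside that span. Given a further step of the class, the reaction energy at ωB97M-V/def2-TZVP is estimated as the one at B3LYP-D3(BJ)/def2-SVP less 3.8 kcal/mol, give or take 1.3 kcal/mol (how far the span above reaches from its median); the margin is on the shift between the two levels alone, not on how accurate either level is. Applied to this step, the rule turns -14.2 kcal/mol into -18.0 kcal/mol (less 3.8 kcal/mol); the value computed at ωB97M-V/def2-TZVP is -17.8 kcal/mol, a gap of 0.2 kcal/mol, inside the margin.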